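`COC(=O)[C:4]1=[C:5](C2CCC2)[N:6](C)[C:9](=[O:7])[C:1]1=[O:8]>>COC(=O)[C:4](/[C:5](C1CCC1)=[N:6]/C)=[C:1]=[O:8].[C-:9]#[O+:7]`

`COC(=O)[C:4]1=[C:5](c2ccccc2F)[N:6](C)[C:9](=[O:7])[C:1]1=[O:8]>>COC(=O)[C:4](/[C:5](c1ccccc1F)=[N:6]/C)=[C:1]=[O:8].[C-:9]#[O+:7]`

The two reactions shown share their class: either one, taken from left to right as drawn, is a loss of carbon monoxide from a pyrrole-2,3-dione to an imidoylketene.

The cyclobutyl member has a cyclobutyl group on C5 where the 2-fluorophenyl member has a 2-fluorophenyl group; that is the single change between the two structures. On the left-hand side of each reaction stands one molecule, built on a five-membered ring. Its ring atoms run C1, C4, C5, N6, C9. C1 and C9 each carry a doubly bonded oxygen, O8 and O7 respectively, C4 carries the ester group, N6 carries a methyl group, and C4 and C5 share a double bond. On the right-hand side stand two molecules: carbon monoxide, made up of C9 and O7, and an open-chain imidoylketene, in which C1 and O8 form the ketene end on C4 and C5 is the imine carbon.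

Two bonds break, N6-C9 and C9-C1, which opens the ring and leaves C9 bonded to O7 alone. N6-C5 rises to a double bond, C1-C4 rises to a double bond, C4-C5 drops to a single bond, and C9-O7 rises to a triple bond. The changed group is bonded to C5 on each side, so it stands on an atom whose bonds change. From C5, the atoms N6 and C4 are one bond away, and C9 and C1 two bonds away. In the 2-fluorophenyl member, the fluorine stands on the ring carbon next to the one bonded to C5.

The reaction energies compared are electronic ones, for the gas phase; a reaction energy is, for both members, the difference between the separate, relaxed molecules of the two sides, left-hand side subtracted from right-hand side; at neither level is a structure relaxed again: reactants and products stand as optimised at B3LYP-D3(BJ)/def2-SVP; lower means further towards the negative; at 1.0 kcal/mol or less apart, two reaction energies are too close to call.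

At B3LYP/def2-SVP, 37.9 kcal/mol is computed as the reaction energy of the cyclobutyl member, 35.1 kcal/mol as that of the 2-fluorophenyl member; the difference comes to 2.8 kcal/mol, and the lower value belongs to the 2-fluorophenyl member.

For the reaction energy at B3LYP-D3(BJ)/def2-SVP the calculation returns 41.6 kcal/mol for the cyclobutyl member and 39.1 kcal/mol for the 2-fluorophenyl member, so that the 2-fluorophenyl member lies 2.5 kcal/mol lower.

The difference, the 2-fluorophenyl member's reaction energy less the cyclobutyl member's, is itself a reaction energy: that of a formal exchange, the 2-fluorophenyl member's reaction run forwards and the cyclobutyl member's run backwards.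

From B3LYP/def2-SVP to B3LYP-D3(BJ)/def2-SVP, +3.7 kcal/mol is the shift of the cyclobutyl member's reaction energy and +4.0 kcal/mol that of the 2-fluorophenyl member's; with its sign, the difference is -2.8 kcal/mol before and -2.5 kcal/mol after the change, 0.3 kcal/mol apart.

Within the class (202 counted pairs from 139 reactions), signs aside, the median is 3.9 kcal/mol for a reaction energy's shift and 0.1 kcal/mol for a difference's change, and 0.3 kcal/mol bounds the change in eight pairs out of ten; a lower member is named at B3LYP/def2-SVP in 155 pairs; at B3LYP-D3(BJ)/def2-SVP that member stays lower in 148, gives way in none, and the call is too close in 7; that count includes this pair.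

For a pair of the class that was not counted, the difference at B3LYP/def2-SVP is kept as the estimate at B3LYP-D3(BJ)/def2-SVP, with 0.3 kcal/mol either way covering eight cases out of ten; the ranking is kept in 148 of 155 ranked pairs; one reaction energy alone shifts by 3.9 kcal/mol in the median, at least double the 0.1 kcal/mol of a difference; the counts compare one setting with the other and give no verdict on either level.

For this pair the rule is off by 0.3 kcal/mol, a miss within the 0.3 kcal/mol that covers eight pairs in ten; and the 2-fluorophenyl member keeps the lower reaction energy from B3LYP/def2-SVP to B3LYP-D3(BJ)/def2-SVP.

How often such an estimate holds was counted on some computed cases of the class; for further cases it may hold less often.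

With the geometries unchanged, a better level, ωB97M-V/def2-TZVP, gives reaction energies of +29.5 kcal/mol for the cyclobutyl member and +28.4 kcal/mol for the 2-fluorophenyl member.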